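`CC(C)(C1CC1)[C:7]#[CH:6].C[S:4][OH:2]>>CC(C)(C1CC1)[C:7](=[CH2:6])[S@:4](C)=[O:2]`

`CC(C)(c1cccc(Cl)c1)[C:7]#[CH:6].C[S:4][OH:2]>>CC(C)(c1cccc(Cl)c1)[C:7](=[CH2:6])[S@@:4](C)=[O:2]`

Each of the two reactions drawn here, read from left to right, is a syn addition of a sulfenic acid to an alkyne over five centres, giving the vinyl sulfoxide.

One change separates the two structures: where the cyclopropyl member has a cyclopropyl group on the alkyne's quaternary carbon, the 3-chlorophenyl member has a 3-chlorophenyl group. The cyclopropyl group is a three-membered carbon ring; the 3-chlorophenyl group is a benzene ring with chlorine meta to the point of attachment. Each alkyne is terminal: C6 is the end carbon with its hydrogen, C7 the inner alkyne carbon. C7 is bonded to the quaternary carbon, which also bears two methyl groups, has no label and takes part in no bond change. The changed group sits on that carbon. Its attaching atom is two bonds from C7: neither a reacting atom nor a neighbour of one.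

The partner in both reactions is methanesulfenic acid: sulfur S4 carries a methyl group and is bonded to O2, and H2 sits on O2. Two bonds form and one breaks, the same in both reactions: C6-H2 forms, C7-S4 forms, O2-H2 breaks. C6-C7, triple in the alkyne, is drawn double in the product. The sulfur-oxygen link, single in the acid, is drawn double as well. Both products are vinyl sulfoxides, with C6 as a terminal methylene and C7 bearing S4 beside the quaternary carbon.

The numbers compared are barriers at B3LYP-D3(BJ)/def2-SVP in the gas phase; for either member a barrier is the height above the separated molecules; two barriers that lie 1.0 kcal/mol or less apart count as too close to call; both kinds of energy are computed on one set of geometries, optimised at B3LYP-D3(BJ)/def2-SVP, with the harmonic frequencies from there; to get the zero-point-corrected energy, the harmonic vibrations' zero-point energy is added to the electronic energy.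

The barriers in electronic energy are 7.4 kcal/mol for the cyclopropyl member and 3.2 kcal/mol for the 3-chlorophenyl member; between the two lies a gap of 4.2 kcal/mol, the 3-chlorophenyl member being the lower.

For the cyclopropyl member the barrier in the zero-point-corrected energy is 6.0 kcal/mol, for the 3-chlorophenyl member it is 2.1 kcal/mol; the gap is 3.9 kcal/mol, and the lower barrier is the 3-chlorophenyl member's.

Between electronic energy and the zero-point-corrected energy the two barriers move by -1.4 kcal/mol (the cyclopropyl member) and -1.1 kcal/mol (the 3-chlorophenyl member); the gap between the two, counted as the 3-chlorophenyl member's barrier less the cyclopropyl member's, changes from -4.2 kcal/mol to -3.9 kcal/mol, by 0.3 kcal/mol.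

With 270 pairs of 194 reactions of this class counted, a single barrier moves by a median of 1.3 kcal/mol, the gap of a pair by a median of 0.2 kcal/mol, signs left aside; eight of ten gaps stay within 0.4 kcal/mol; where the gap is called in electronic energy, in 116 pairs, the order holds in the zero-point-corrected energy in 110, turns in none and is too close to call in 6; this pair is one of those counted.

Where a further pair of the class comes in, what the gap is in electronic energy serves as the estimate in the zero-point-corrected energy, and eight of ten stay within 0.4 kcal/mol of that; against a gap's 0.2 kcal/mol, a barrier's own median move is 1.3 kcal/mol: twice as much or more; how true the harmonic treatment is lies outside these numbers.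

The gap of this pair moves by 0.3 kcal/mol, which lies within the 0.4 kcal/mol that covers eight cases of ten; the order of the two holds, with the 3-chlorophenyl member the lower in electronic energy as in the zero-point-corrected energy.

How often such an estimate holds was counted on some computed cases of the class; for further cases it may hold less often.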